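How far along its path does the saddle point lie when this nitrile sulfide adds to this alkyne, and does the step go with its class?

Start with what stands on the reacting atoms in the reaction as drawn: `COC(=O)C[C:4]#[N+:5][S-:1].c1cncc([C:3]#[CH:7])c1>>COC(=O)C[c:4]1[n:5][s:1][cH:7][c:3]1-c1cccnc1`. In the chain C4, N5, S1, the carbon C4 is joined to N5 by a triple bond, and its one other neighbour is a methylene group. That methylene carries the ester group, a carbonyl carbon with a methoxy oxygen on it. N5 bears a formal positive charge. S1 is the end of the chain, bears a formal negative charge and is bonded to N5 alone. The alkyne is terminal: C3 and C7 are joined by a triple bond, and C7 carries one hydrogen. C3 carries a pyridine ring, joined through a ring carbon that stands meta to the ring nitrogen.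

The step drawn here, read from left to right, is a 1,3-dipolar cycloaddition of a nitrile sulfide to an alkyne.

Now follow the atoms from left to right. Two bonds form in this step, and each joins one molecule to the other. C4-C3 forms between the carbon that bears the methylene and the alkyne carbon that bears the pyridine ring. S1-C7 forms between the sulfur and the alkyne carbon that bears the hydrogen. No bond is drawn as breaking. C4-N5 is a triple bond on the left and a ring bond on the right, and the same holds for C3-C7. The product contains a new five-membered ring. Walking round it, one meets C4, N5, S1, C7 and C3, and then C4 again. The groups stay where they were: C4 has the methylene with its ester group, C3 has the pyridine ring, and C7 has its hydrogen. N5 and S1 carry no group at all. The two substituted carbons, C4 and C3, are now neighbours in the ring, and the carbon bearing the hydrogen is bonded to the sulfur. The formal charges of the left side are gone, as the product is drawn neutral.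

How far a bond has come means the share that it has made of its change in Wiberg bond order between the path's two ends; energies are electronic, at B3LYP-D3(BJ)/def2-SVP, in the gas phase, counted from the complex of the two partners. 13.3 kcal/mol up to the saddle point, -72.1 kcal/mol from end to end of the path. At the saddle point C4-C3 measures 2.37 Å (bond order 0.21) and S1-C7 measures 2.58 Å (bond order 0.29). The 205 steps of its class, computed alike, have a median of 18% for how far the two forming bonds have come at the saddle point, and eight of ten lie between 16% and 20%; here it is 20% on the mean: this step lies at the upper edge of that span, within a point of its end. Halved at the median of their reaction energies, -75.4 kcal/mol, these steps show a median of 17% at the saddle points of the more downhill half and of 19% in the other half: in this class the bonds have come less far at the saddle points of the more downhill steps; this step is of the less downhill half. Three classes, computed alike and ordered by their median reaction energies, each with that median and, behind it, the median of how far the bonds have come at its saddle points: this step's own class, 205 steps: -75.4 kcal/mol, 18%; 68 steps of the kind a [2+2] cycloaddition of two ketenes to a cyclobutane-1,3-dione: -27.8 kcal/mol, 39%; 90 steps of the kind a retro-Diels-Alder loss of an alkyne from a 7-oxanorbornadiene to a furan: +11.2 kcal/mol, 60%. A next step of this step's class has 2 points to allow for around the class's median: eight of ten or more of its steps keep within that; less far the more downhill that next step is. For steps of this kind the more reliable ωB97M-V/def2-TZVP puts the reaction energy about 8 kcal/mol lower than B3LYP-D3(BJ)/def2-SVP does, which would make it about -80 kcal/mol for this step. At ωB97M-V/def2-TZVP the median reaction energy for this step's class would be about -83 kcal/mol in place of -75.4 kcal/mol.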